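`FC(F)(F)c1cc(C[O:7][C@H:8]2[CH2:5][CH2:3][CH2:4][CH2:1][C@H:6]2[c:2]2ccccc2)cc(C(F)(F)F)c1`

Start with the saturated carbon ring C8-C5-C3-C4-C1-C6, for that is the part that folds in this molecule: `FC(F)(F)c1cc(C[O:7][C@H:8]2[CH2:5][CH2:3][CH2:4][CH2:1][C@H:6]2[c:2]2ccccc2)cc(C(F)(F)F)c1`. What happens here is a cyclohexane ring moving out of its chair. Now read what sits on it. The neighbouring ring atoms C8 and C6 carry everything else. C8 holds O7, and from O7 a methylene bridge leads to a benzene ring with trifluoromethyl groups at both meta positions. C6 holds C2, the first atom of a phenyl ring, while C5, C3, C4 and C1 bear hydrogens alone. Both energies and geometries are those of OrbMol v2 (a neural network potential). The drawing leaves the ring's shape open, so ask: how do these groups stand at the start? O7 on C8 is axial and C2 on C6 is equatorial in the starting chair. Must that start be the ring's best chair? A chair with an axial group need not be the lower of the ring's two chairs. And where does the motion begin and end? From the chair the ring moves to a twist-boat. What does the ring's fold do along the way? The total pucker of the ring is 0.58 Å in the chair, 0.57 Å at the saddle point and 0.77 Å in the twist-boat. The potential stands in for ωB97M-V with def2-TZVPD. Where do you read the energies? Barriers count from the starting minimum, as gas-phase electronic energy. Leaving the chair, the ring crosses an 11.3 kcal/mol barrier. The barrier belongs to one initial conformer. Then look at the far end of the step. Counted from the start, the final form is 6.3 kcal/mol higher. From there the ring faces a barrier of 5.0 kcal/mol for the way back. Keep the limit of this walk in view. The other chair lies beyond this step and was not calculated.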